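In `CC(=O)[N:3]1[CH2:2][CH:8]=[C:6]1C1CCC1>>CC(=O)/[N:3]=[C:6](\C1CCC1)[CH:8]=[CH2:2]`, one bond has to break, N3-C2, and the drawing marks none as forming. The step drawn here, read from left to right, is a ring opening of N-acyl-2-azetines to N-acyl-1-azadienes. The reactant, `CC(=O)[N:3]1[CH2:2][CH:8]=[C:6]1C1CCC1`, contains a four-membered ring made of one nitrogen and three carbons. Going round that ring from the nitrogen, the labels read N3, C2, C8, C6, and C6 is bonded back to N3. The ring holds one double bond, between C6 and C8. C2 is a methylene carbon bonded to N3 and C8, and C8 carries one hydrogen. Outside the ring, N3 carries the acetyl group and C6 carries a cyclobutyl group. The product, `[CH2:2]=[CH:8]/[C:6](=[N:3]/C(C)=O)C1CCC1`, has an open chain: N3 is bonded to the acetyl carbon and to C6, C6 carries the cyclobutyl group and is bonded to C8, and C8 ends in the methylene carbon C2. Read from the drawings, N3-C6 rises to a double bond, C6-C8 drops to a single bond and C8-C2 rises to a double bond. On both sides of the arrow, C2 is bonded to C8 and N3 is bonded to C6. The acetyl group and the cyclobutyl group are drawn alike on both sides. The four ring atoms stay bonded in one chain, in the order C2, C8, C6, N3. What the drawings leave open is the energy of this change and the place of its highest point along the path.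

Two conventions hold for the path. What follows is electronic energy at B3LYP-D3(BJ)/def2-SVP in the gas phase, with each barrier counted from the minimum at the reactant end of the path, wherever nothing else is named. By bond order is meant the Wiberg bond order in the IAO basis, by charge the IAO charge. The path is read at N3-C2, the bond that breaks. How long is N3-C2 on the climb, and at what energy? The point at 23% of the stretch of the path in which the bonds change has an electronic energy at B3LYP-D3(BJ)/def2-SVP in the gas phase of 21.5 kcal/mol above the minimum at the reactant end of the path, with 1.79 Å for N3-C2 (bond order 0.85). Where does the transition state lie? The transition state is reached at 57% of the stretch of the path in which the bonds change. How high is the barrier of the step? The calculation gives a 34.9 kcal/mol barrier in electronic energy above the minimum at the reactant end of the path at B3LYP-D3(BJ)/def2-SVP in the gas phase, and beside it stands a 37.1 kcal/mol barrier in electronic energy above the minimum at the reactant end of the path at ωB97M-V/def2-TZVP//B3LYP-D3(BJ)/def2-SVP in the gas phase. How far has the bond change come at the transition state? Judged by how far the bond change has come at the transition state, 48% (under 40% early, over 60% late), the transition state is central; the per cent of the stretch says where it lies on the way, which is another measure. The path runs in one stage. At the transition state the bond to read is again N3-C2: the point at 57% of the stretch of the path in which the bonds change has an electronic energy at B3LYP-D3(BJ)/def2-SVP in the gas phase of 34.9 kcal/mol above the minimum at the reactant end of the path, with 2.06 Å for N3-C2 (bond order 0.55). From the point at 57% of that stretch the energy has 41.6 kcal/mol yet to fall to the minimum at the product end of the path. The calculation finds a reaction energy that comes to -6.7 kcal/mol in electronic energy between the minima at the two ends of the path at B3LYP-D3(BJ)/def2-SVP in the gas phase.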